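Let us put the step on the board before we say anything else: `C[C:9](C)([OH:4])[C@@H:7](N)[C:6](=O)O>>C[C:9](C)=[CH:7]N.O=[C:6](O)[OH:4]`. The forecaster thought first of a fragmentation in one shot, in which O4 would swing over from C9 to C6. We can read the parts off the drawing. O4 is the hydroxyl oxygen on C9, C9 also carries two methyl groups, and C9 is bonded to C7, which holds the amino group and the carboxyl carbon C6. Across the step C6-O4 forms, C7-C6 breaks and C9-O4 breaks, while C9-C7 rises to a double bond. C6 leaves with O4 in the second product, and the reacting atoms O4, C9, C7 and C6 make a ring of four atoms at the transition state.

The forecaster reasoned that such a ring would be electronically unfavourable for a thermal closed-shell rearrangement. It expected the methyl groups on C9 and the amino group on C7 to help a little, but it judged that this help would leave the picture unchanged. The forecaster argued that no proton relay would be there to soften the cost, and it reasoned its way to one figure for the barrier. For the geometry, the forecaster pictured a roughly synchronous transition state, with the forming bond lagging slightly behind the breaking one. It expected the position between reactant and product to be central.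

Now we take the calculation bond by bond, beginning with the place where O4 arrives. The new bond there comes out as C6-O4 at 1.35 Å at the product end of the path. Next we step back to the saddle point. The optimised structure has C6-O4 at 1.56 Å at the transition state. The forecast of 1.95 Å for C6-O4 was 0.39 Å too long.

We turn to the bond that O4 leaves. Its starting value is C9-O4 at 1.45 Å at the reactant end of the path. At the saddle point we write up C9-O4 at 2.07 Å at the transition state. The forecast of 1.85 Å for C9-O4 was 0.22 Å too short.

That leaves the bond joining C7 to the carboxyl carbon. Here the board carries C7-C6 at 1.55 Å at the reactant end of the path, and beside it C7-C6 at 1.75 Å at the transition state.

Lengths are one ruler, and we want a second one. By bond order is meant the Wiberg bond order in the IAO basis, by charge the IAO charge. In these terms we write down C6-O4 with a bond order of 0.69 at the transition state, C7-C6 with a bond order of 0.63 and C9-O4 with a bond order of 0.27. The bond between the two central carbons appears as C9-C7 with a bond order of 1.15.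

What about the atoms that part company? We start from 0.24 e on C9 at the reactant end of the path and -0.52 e on O4. Across the board from those we put 0.27 e on C9 at the transition state and -0.57 e on O4.

Let us look at how the atoms move through the saddle point. The calculation finds a single imaginary frequency of 560i cm-1. C6-O4 makes up 18% of the stretching of the three forming and breaking bonds in the imaginary mode. C7-C6 makes up 41% of the stretching of the three forming and breaking bonds in the imaginary mode, and C9-O4 makes up 41% of the stretching of the three forming and breaking bonds in the imaginary mode.

How far has each bond come? C6-O4 stands at 65% of its change in bond order at the transition state, and C9-O4 stands at 71% of its change in bond order. C7-C6 stands at 33% of its change in bond order. With C7-C6 trailing the other two bonds, the transition state is less synchronous than the forecaster pictured. The path runs in one stage, and along the path C6-O4 changes before C7-C6. Along the path C9-O4 changes before C7-C6. The three forming and breaking bonds have made 56% of their change in bond order on average at the transition state. The blind forecast that the transition state would be central holds: the saddle point is central.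

We have left the energies for the end of the board. What follows is electronic energy at B3LYP-D3(BJ)/def2-SVP in the gas phase wherever nothing else is named, with each barrier counted from the minimum at the reactant end of the path. Between the two ends of the step we write a reaction energy of 6.6 kcal/mol in electronic energy between the minima at the two ends of the path at B3LYP-D3(BJ)/def2-SVP in the gas phase. For the climb itself, one entry is a barrier of 69.0 kcal/mol in electronic energy above the minimum at the reactant end of the path at M06-2X/def2-TZVP//B3LYP-D3(BJ)/def2-SVP in the gas phase. Beneath it goes a barrier of 66.6 kcal/mol in electronic energy above the minimum at the reactant end of the path at ωB97M-V/def2-TZVP//B3LYP-D3(BJ)/def2-SVP in the gas phase. The entry we have been heading for is a barrier of 65.7 kcal/mol in electronic energy above the minimum at the reactant end of the path at B3LYP-D3(BJ)/def2-SVP in the gas phase. The blind forecast of 60.0 kcal/mol for the barrier in electronic energy above the minimum at the reactant end of the path at B3LYP-D3(BJ)/def2-SVP in the gas phase was 5.7 kcal/mol too low.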